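Read this step for the groups that sit on and next to its reacting atoms: `C[O:5][CH2:6][C@H:4](C)[N:8](C)N>>C[O:5][C@H:4](C)[CH2:6][N:8](C)N`. In this step, as in every member of its class, a carbon-nitrogen bond forms, a carbon-oxygen bond forms, a carbon-nitrogen bond breaks and a carbon-oxygen bond breaks; the members are steps that start from one molecule, all from two public data sets and recomputed here. The class takes in which changing bonds share an atom and leaves out all else in a structure; in size the members go up to 10 non-hydrogen atoms. What is the reactant? It is one open chain of atoms. What sits on the oxygen? O5 carries a methyl group and is bonded to the methylene carbon C6. C6 bears two hydrogens and its neighbour C4, the stereocentre of the chain. C4 carries a methyl group, one hydrogen and N8. And N8? It bears a methyl group and an amino group. Which bonds change? C6-O5 breaks, C4-N8 breaks, C6-N8 forms and C4-O5 forms. Which atoms take part? C4, O5, C6 and N8 are the reacting atoms, and at the saddle point they form a ring of four atoms. What is new in the product? C4 now bears the methoxy group through O5, and C6 now bears N8 with its methyl and amino groups. Barriers from the minimum at the reactant end of the path, in electronic energy, in the gas phase, on geometries optimised at B3LYP-D3(BJ)/def2-SVP. 82.4 kcal/mol at M06-2X/def2-TZVP, 80.8 kcal/mol at ωB97M-V/def2-TZVP: this step's barrier moves by -1.6 kcal/mol between the two. Of its class 107 steps are computed alike: for them that move has a median of -2.1 kcal/mol, and eight of ten lie between -3.6 kcal/mol and -0.8 kcal/mol: this step lies inside that span. Take the barrier at M06-2X/def2-TZVP of a next step computed alike and add the median of its class; the barrier at ωB97M-V/def2-TZVP should lie within 1.5 kcal/mol of that: eight of ten or more of the counted steps lay inside. With nothing added this step's barriers at M06-2X/def2-TZVP and at ωB97M-V/def2-TZVP lie 1.6 kcal/mol apart; the class's median added gives a sum of 80.3 kcal/mol, 0.5 kcal/mol away: within the allowance. This step belongs to the 107 steps counted.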